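What barrier does this step have, and how far are the changing bonds stretched at the transition state: `[nH]1c(=O)[c:3]([cH:6]c(=O)c2cc(c(C)cc12)C)[O:4][C:7](C)(C)[CH:5]=[CH2:9]>>Cc1c(C)cc2c(c1)C(=O)[C@@H:6]([C:3](=[O:4])C(N2)=O)[CH2:9][CH:5]=[C:7](C)C`?

From these structures alone, the forecaster reasoned that the allyl unit would shift in one concerted move from O4 to C6. This is the Claisen rearrangement of an allyl aryl ether. Let us read the drawing together. In the reactant O4 joins the ring carbon C3 to C7, and C7 carries two methyl groups and a vinyl group made of C5 and C9. In the product C6 carries the new chain through C9, and C7 with its two methyl groups stands at the other end of that chain. So C9-C6 forms and C7-O4 breaks. C3-C6 turns into a single bond, O4-C3 turns into a double bond, C5-C7 becomes a double bond, and C9-C5 becomes single.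

The forecaster reasoned that the tertiary allylic carbon C7 would make the breaking bond weak. It thought that the two methyl groups should stabilise a positive charge building there. The forecaster argued that the electron-poor oxygen would be a good leaving group and that the product should gain a strong carbonyl and a more substituted alkene. Against this, the forecaster thought that the ring would have some conjugation to lose and that conjugation with the ketone would make C6 a fairly poor nucleophile. The forecaster concluded that the barrier should be somewhat below that of a plain allyl vinyl ether. For the geometry, the forecaster expected C7-O4 to be strongly stretched at the saddle point, since the gem-dimethyl carbon and the good leaving oxygen should favour cleavage over bond formation. The forecaster judged that the forming C9-C6 bond should be long there.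

How high does the barrier lie, then? The energies and geometries come from OrbMol v2, which is a neural network potential. Barriers count from the starting minimum, as gas-phase electronic energy. For this step the computation shows a barrier of 23.6 kcal/mol. The blind guess of 24.0 kcal/mol for the barrier came out 0.4 kcal/mol too high. The step as a whole has a -15.6 kcal/mol reaction energy from the first minimum to the last. The path was traced from a single starting conformer.

How far have the bonds changed at the transition state? GFN2-xTB supplied the bond orders, of Wiberg's kind. The computed structure shows C7-O4 with a bond order of 0.32 at the transition state and C9-C6 with a bond order of 0.30. On the ring side stand C3-C6 with a bond order of 1.35 and O4-C3 with a bond order of 1.46. On the allyl side stand C5-C7 with a bond order of 1.33 and C9-C5 with a bond order of 1.56.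

Now the lengths you asked about. The breaking bond shows a C7-O4 length of 1.47 Å at the reactant end of the path, set against a C7-O4 distance of 2.02 Å in the transition structure. The forecast of 2.20 Å for C7-O4 turned out 0.18 Å too long. The forming bond shows C9-C6 at 1.55 Å at the end of the path, set against a C9-C6 distance of 2.27 Å at the saddle. The forecast of 2.50 Å for C9-C6 turned out 0.23 Å too long. The potential was built to copy ωB97M-V/def2-TZVPD. To match DFT on similar steps, the energy of the saddle point was lowered by three tenths of a kcal/mol.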